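How high is the barrier when this ring leaves its chair? Start from the drawing: `c1(-c2nc(ncc2C(F)(F)F)[NH:8][C@H:4]2[CH2:9][C:1]([CH2:6][NH:2][CH2:7]2)([CH3:3])[CH3:5])c[nH]c2ccccc12`

The moving part is the ring C1-C6-N2-C7-C4-C9. C1 carries the methyl groups C3 and C5, N2 carries H2, and C4 carries N8, which leads out to a pyrimidine ring bearing a trifluoromethyl group and an indole. The step is a piperidine ring leaving its chair. C5 on C1 is equatorial, C3 on C1 is axial, H2 on N2 is axial and N8 on C4 is equatorial in the starting chair. The origin of both energies and geometries is the neural network potential OrbMol v2. A chair with an axial group need not be the lower of the ring's two chairs.

The forecaster began from a plain saturated ring with one nitrogen, reasoning that it had to squeeze through an eclipsed, half-chair-like geometry before it reached the loose twist-boat family. The forecaster then judged that the axial methyl C3, syn to H2 and to the axial hydrogen on C4, put some strain into the start that twisting would ease, while the quaternary C1 resisted torsional change and risked methyl-hydrogen eclipsing near the top, leaving the barrier about normal or a touch lower. At N2, the forecaster took the axial H2 and equatorial lone pair to be an imperfect orientation of little weight, with the cheap torsions around nitrogen helping a little. The aminopyrimidine group on N8 was thought to move from its equatorial site to a roomy pseudo-equatorial one and add little strain. The forecaster also reasoned that, in the gas phase, the hydrogen on N8 might reach the lone pair on N2 in the twisted form and give the end a weak internal hydrogen bond. Adding these up, the forecaster settled on a barrier near the ordinary value for such a ring and an end state a little below the ordinary one.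

Here is what the calculation found. From the chair the ring moves to a boat-like form. Counting starts at the starting form, in gas-phase electronic energy, if nothing else is said. The answer is a climb of 11.3 kcal/mol in electronic energy to the saddle point. One starting conformer underlies the barrier. For the barrier in electronic energy the forecast stood at 10.0 kcal/mol, 1.3 kcal/mol too low. Alongside it stands a barrier of 11.6 kcal/mol in free energy at 298 K, low modes treated after Grimme. The calculation also gives a return barrier of 5.3 kcal/mol in electronic energy. The step ends 6.0 kcal/mol above its start in electronic energy. In free energy at 298 K, the end minus the start is 6.4 kcal/mol. For end minus start in electronic energy the guess came to 4.5 kcal/mol, 1.5 kcal/mol too low. The potential imitates ωB97M-V in def2-TZVPD. Now follow the ring's shape along the path. The ring's puckering amplitude goes from 0.54 Å in the chair to 0.59 Å at the saddle point and to 0.77 Å in the boat-like form. The sum of the three bond angles at N2 is about 335° in the chair, 345° at the transition state and about 330° in the boat-like form. Other ways out of this chair, and the other chair, were not computed.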